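Notes to self on the amino shift in `C=C(C)[CH:9]([C-:4]=[NH2+:6])[NH2:5]`.

Bonds made and broken: C4-N5 forms and N5-C9 breaks. The whole reaction is `C=C(C)[CH:9]([C-:4]=[NH2+:6])[NH2:5]>>C=C(C)[CH:9]=[C:4]([NH2:5])[NH2:6]`, and the product is `C=C(C)[CH:9]=[C:4]([NH2:5])[NH2:6]`.

Reading the drawn reactant: C9 carries one hydrogen, the amino nitrogen N5, the isopropenyl group and C4. C4 is drawn with a negative formal charge and a double bond to N6, which carries the positive formal charge and two hydrogens. In the product both nitrogens sit on C4 as plain amino groups. As drawn, C4-N6 drops to a single bond, and C4-C9 rises to a double bond. The isopropenyl group is drawn the same on both sides of the arrow.

So N5 moves from C9 to the neighbouring carbon C4. The three atoms C4, N5 and C9 form a ring at the transition state, and the bond C4-N6 lies outside that ring.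

Questions for the walk along the path. Where do the atoms N5, C4 and C9 stand near the start of the stretch in which the bonds change, and what is the energy there? Does N5 let go of C9 while it binds to C4, or do the two events come one after the other? Where on the path does the transition state lie, and how high is it?

Conventions, so that I do not mix things up when I reread this: barriers are counted from the minimum at the reactant end of the path; unless something else is named they are given in electronic energy, in the gas phase, at B3LYP-D3(BJ)/def2-SVP. Also, the bond orders are of Wiberg's kind, in the IAO basis.

Start at the reactant end and look at the two distances from N5, one to the carbon it is bonded to and one to the carbon it is heading for. In the calculation, 2% into the stretch of the path in which the bonds change, the electronic energy at B3LYP-D3(BJ)/def2-SVP in the gas phase stands at 5.9 kcal/mol above the minimum at the reactant end of the path; C4-N5 is 2.19 Å long (bond order 0.12), N5-C9 is 1.48 Å long (0.97).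

Next thing to look at is the top of the profile, again with the same two bonds from N5, and with the bond orders next to the lengths. There, 74% into that stretch the energy stands at 39.0 kcal/mol; C4-N5 is 1.46 Å long (bond order 0.97), N5-C9 is 1.83 Å long (0.57).

That point is the saddle point itself: the transition state lies at 74% of the stretch of the path in which the bonds change. On the question of position, judged by how far the bond changes have come, the transition state is late.

Now the sequence of the two bonds at N5. As for which one moves when, along the path C4-N5 changes before N5-C9. The computed profile also says how the change is distributed: along the path the bonds change in one stage.

Now the height. The path's own top corresponds to a barrier in electronic energy above the minimum at the reactant end of the path at B3LYP-D3(BJ)/def2-SVP in the gas phase that comes to 39.0 kcal/mol. A single-point energy on the same geometries yields a barrier in electronic energy above the minimum at the reactant end of the path at ωB97M-V/def2-TZVP//B3LYP-D3(BJ)/def2-SVP in the gas phase that comes to 43.9 kcal/mol.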